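A: Take `Fc1cccc(-c2ccc([C:2]3=[CH:6][C:9](=[O:4])[C:1](=[O:3])[O:8]3)cc2)c1>>Fc1cccc(-c2ccc([C:2]([CH:6]=[C:9]=[O:4])=[O:8])cc2)c1.[C-:1]#[O+:3]`. The reactant has a five-membered ring. In it, C1 bears O3 and stands between the ring oxygen O8 and C9, which bears O4. C6 carries one hydrogen and joins C9 to C2, and C2 carries the fluorobiphenyl group.

B: Which bonds have to change?

A: O8-C1 breaks and C1-C9 breaks, so C1 leaves with O3 as carbon monoxide. C1-O3 rises to a triple bond, and in what remains, O8-C2 rises to a double bond, C9-C6 rises to a double bond, and C6-C2 drops to a single bond.

B: What do we call this step?

A: As drawn, from left to right, this step is a loss of carbon monoxide from a furan-2,3-dione to an alpha-oxoketene.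

B: What would one have reasoned from the drawing alone?

A: The forecaster reasoned that the barrier would come from breaking two bonds at once, with the repayment arriving only late. It reasoned that the fragmentation should cost electronic energy, since two bonds would be lost and only pi bonds gained.

B: How high is the saddle point in the calculation?

A: What follows is electronic energy at ωB97M-V/def2-TZVP on geometries from B3LYP-D3(BJ)/def2-SVP in the gas phase wherever nothing else is named, with each barrier counted from the reactant at its lowest located minimum. On that footing the calculation finds a barrier of 28.2 kcal/mol in electronic energy above the reactant at its lowest located minimum at ωB97M-V/def2-TZVP//B3LYP-D3(BJ)/def2-SVP in the gas phase. The blind forecast of 30.0 kcal/mol for the barrier in electronic energy above the reactant at its lowest located minimum at ωB97M-V/def2-TZVP//B3LYP-D3(BJ)/def2-SVP in the gas phase lies 1.8 kcal/mol over the calculated value and counts as a hit.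

B: That is the bare electronic energy. What comes next?

A: Zero-point energy enters, and the step shows a barrier of 25.4 kcal/mol in electronic energy with zero-point energy above the reactant at its lowest located minimum at ωB97M-V/def2-TZVP//B3LYP-D3(BJ)/def2-SVP in the gas phase. Enthalpy brings a barrier of 26.1 kcal/mol in enthalpy above the reactant at its lowest located minimum at ωB97M-V/def2-TZVP//B3LYP-D3(BJ)/def2-SVP in the gas phase.

B: And free energy?

A: The free energy of activation is the free-energy gap between the saddle point and the reactant at a stated temperature and standard state. The harmonic treatment yields a barrier of 23.8 kcal/mol in free energy (harmonic, 1 atm) above the reactant at its lowest located minimum at ωB97M-V/def2-TZVP//B3LYP-D3(BJ)/def2-SVP in the gas phase. Grimme's treatment of the low modes brings a barrier of 24.4 kcal/mol in free energy (low modes after Grimme, 1 atm) above the reactant at its lowest located minimum at ωB97M-V/def2-TZVP//B3LYP-D3(BJ)/def2-SVP in the gas phase.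

B: What of the standard state?

A: The harmonic treatment there yields a barrier of 23.8 kcal/mol in free energy (harmonic, 1 M) above the reactant at its lowest located minimum at ωB97M-V/def2-TZVP//B3LYP-D3(BJ)/def2-SVP in the gas phase. With Grimme's low modes the step shows a barrier of 24.4 kcal/mol in free energy (low modes after Grimme, 1 M) above the reactant at its lowest located minimum at ωB97M-V/def2-TZVP//B3LYP-D3(BJ)/def2-SVP in the gas phase.

B: Now keep the geometries and vary the level. What comes out?

A: The barrier in electronic energy above the reactant at its lowest located minimum in the gas phase, always with the saddle point and the minima on both sides as optimised at B3LYP-D3(BJ)/def2-SVP, comes to 28.6 kcal/mol at B3LYP-D3(BJ)/def2-SVP, 28.4 kcal/mol at M06-2X/6-311+G(d,p), 31.1 kcal/mol at M06-2X/6-31G(d), 33.0 kcal/mol at ωB97X-D/def2-SVP and 28.2 kcal/mol at ωB97M-V/def2-TZVP. Taken one at a time, going from B3LYP-D3(BJ)/def2-SVP to M06-2X/6-311+G(d,p)//B3LYP-D3(BJ)/def2-SVP, in electronic energy in the gas phase, moves the barrier, counted from the reactant at its lowest located minimum, by 0.2 kcal/mol, which counts as about the same. Next, going from B3LYP-D3(BJ)/def2-SVP to M06-2X/6-31G(d)//B3LYP-D3(BJ)/def2-SVP, in electronic energy in the gas phase, raises the barrier, counted from the reactant at its lowest located minimum, by 2.5 kcal/mol. Then, going from B3LYP-D3(BJ)/def2-SVP to ωB97X-D/def2-SVP//B3LYP-D3(BJ)/def2-SVP, in electronic energy in the gas phase, raises the barrier, counted from the reactant at its lowest located minimum, by 4.4 kcal/mol.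

B: Where does the step lead?

A: The path ends with a reaction energy of 19.4 kcal/mol in electronic energy between the minima at the two ends of the path at B3LYP-D3(BJ)/def2-SVP in the gas phase. The same path ends with a reaction energy of 12.4 kcal/mol in electronic energy between the minima at the two ends of the path at ωB97M-V/def2-TZVP//B3LYP-D3(BJ)/def2-SVP in the gas phase. The fragments stand at a reaction energy of 14.3 kcal/mol in electronic energy between the separate, relaxed molecules of the two sides at ωB97M-V/def2-TZVP//B3LYP-D3(BJ)/def2-SVP in the gas phase. The blind forecast of 8.0 kcal/mol for the reaction energy in electronic energy between the separate, relaxed molecules of the two sides at ωB97M-V/def2-TZVP//B3LYP-D3(BJ)/def2-SVP in the gas phase lies 6.3 kcal/mol under the calculated value.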